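Look at the two molecules before anything else. The ketene `C[C:8](Cl)=[C:4]=O` carries a methyl group and a chlorine on C8, and C8 is joined to C4, the carbon that bears the oxygen. The partner `[CH:9]1=[CH:2]CC1` is a four-membered ring whose double bond lies between C2 and C9. What has to happen? C8-C9 forms, C4-C2 forms, and a second four-membered ring is closed onto the one already there, as in `C[C@]1(Cl)C(=O)[C@@H]2CC[C@@H]21`.

How high would you put the climb with no computer at hand? The forecaster reasoned that C4 is the electrophilic site of the ketene. It thought that the chlorine on C8 draws electron density away and makes C4 still more electrophilic, while the methyl group was thought to be a mild donor. The forecaster judged the ring alkene to be more easily engaged than a simple alkene, so it expected a barrier on the low side for a cycloaddition of this type. For the reaction energy, the forecaster argued that trading two pi bonds for two sigma bonds is strongly favourable. It expected the outcome to resemble that of a ketene adding to a simple alkene.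

Now you need a convention: energies are given in electronic energy at ωB97M-V/def2-TZVP//B3LYP-D3(BJ)/def2-SVP in the gas phase, unless something else is named, and a barrier is counted from the separated molecules. For this saddle point you get a barrier in electronic energy above the separated molecules at ωB97M-V/def2-TZVP//B3LYP-D3(BJ)/def2-SVP in the gas phase that comes to 12.6 kcal/mol. On the height of the climb, the blind forecast of 18.0 kcal/mol for the barrier in electronic energy above the separated molecules at ωB97M-V/def2-TZVP//B3LYP-D3(BJ)/def2-SVP in the gas phase lies 5.4 kcal/mol over the calculated value. The product side comes out with a -39.4 kcal/mol reaction energy in electronic energy between the separate, relaxed molecules of the two sides at ωB97M-V/def2-TZVP//B3LYP-D3(BJ)/def2-SVP in the gas phase. The blind forecast of -30.0 kcal/mol for the reaction energy in electronic energy between the separate, relaxed molecules of the two sides at ωB97M-V/def2-TZVP//B3LYP-D3(BJ)/def2-SVP in the gas phase lies 9.4 kcal/mol over the calculated value.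

Is that the only number this saddle point can carry? Keep the geometries and change the level: with the saddle point and the minima on both sides kept as optimised at B3LYP-D3(BJ)/def2-SVP, the barrier in electronic energy above the separated molecules in the gas phase comes to 7.1 kcal/mol at B3LYP-D3(BJ)/def2-SVP, 13.6 kcal/mol at B3LYP/6-31G(d), 11.3 kcal/mol at B3LYP-D3(BJ)/def2-TZVP and 12.6 kcal/mol at ωB97M-V/def2-TZVP. Against the geometry's own level, going from B3LYP-D3(BJ)/def2-SVP to B3LYP/6-31G(d)//B3LYP-D3(BJ)/def2-SVP, in electronic energy in the gas phase, raises the barrier, counted from the separated molecules, by 6.5 kcal/mol. Likewise, going from B3LYP-D3(BJ)/def2-SVP to B3LYP-D3(BJ)/def2-TZVP//B3LYP-D3(BJ)/def2-SVP, in electronic energy in the gas phase, raises the barrier, counted from the separated molecules, by 4.2 kcal/mol.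

What does a medium around the molecules do? For acetonitrile, going from the gas phase to a conductor-like polarizable continuum model of acetonitrile at B3LYP-D3(BJ)/def2-SVP, in electronic energy, lowers the barrier, counted from the separated molecules, by 2.4 kcal/mol. With the other model of that solvent, going from the gas phase to the SMD (solvation model based on density) continuum model of acetonitrile at B3LYP-D3(BJ)/def2-SVP, in electronic energy, lowers the barrier, counted from the separated molecules, by 2.0 kcal/mol. Turning to toluene, going from the gas phase to a conductor-like polarizable continuum model of toluene at B3LYP-D3(BJ)/def2-SVP, in electronic energy, lowers the barrier, counted from the separated molecules, by 1.3 kcal/mol. Finally, going from the gas phase to the SMD (solvation model based on density) continuum model of toluene at B3LYP-D3(BJ)/def2-SVP, in electronic energy, moves the barrier, counted from the separated molecules, by 0.5 kcal/mol, which counts as about the same.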